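Let us put the partners on the board: the nitrone `C=[N+]([O-])C1CC1` with either the difluoromethyl cyclopentene `FC(F)C1=CCCC1` or the nitro cyclopentene `O=[N+]([O-])C1=CCCC1`. We number the atoms as in `C1CC1[N+:5](=[CH2:2])[O-:3].FC(F)[C:6]1=[CH:1]CCC1>>FC(F)[C@@:6]12CCC[C@@H:1]1[CH2:2][N:5](C1CC1)[O:3]2` and, for the second member, `C1CC1[N+:5](=[CH2:2])[O-:3].O=[N+]([O-])[C:6]1=[CH:1]CCC1>>O=[N+]([O-])[C@:6]12CCC[C@H:1]1[CH2:2][N:5](C1CC1)[O:3]2`. On the nitrone we see the methylene end C2, the oxygen O3, and N5 carrying a cyclopropyl ring. On the alkene we see C1, which bears one hydrogen, and C6, which bears the group we vary. Two bonds form, C2-C1 and O3-C6, so a new five-membered ring closes onto the cyclopentane ring. The one change sits directly on C6, an atom that gains a bond, and C1 stands next to it.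

Before any calculation, the forecaster reasoned that this nitrone would react better the poorer in electrons its alkene partner became. It reasoned that the nitro group would pull the empty orbital of the alkene down by direct conjugation, while the difluoromethyl group would act only inductively through a saturated carbon. The forecaster thought that the sense of addition onto C6 would collect less of that benefit, and it thought that lost conjugation would also reduce the nitro advantage. It judged that these effects would not erase that advantage. The forecaster expected the nitro member to have the lower barrier, and it guessed a definite gap between the two barriers.

What follows is electronic energy at ωB97M-V/def2-TZVP on geometries from B3LYP-D3(BJ)/def2-SVP in the gas phase, with each barrier counted from the separated molecules, wherever nothing else is named. Now the two barriers side by side: the blind forecast that the nitro member would have the lower barrier holds: the barrier in electronic energy above the separated molecules at ωB97M-V/def2-TZVP//B3LYP-D3(BJ)/def2-SVP in the gas phase for the difluoromethyl member, 12.5 kcal/mol, is higher than that for the nitro member, 9.5 kcal/mol. The blind forecast of 3.0 kcal/mol for the gap by which the nitro member would lie below the other, both barriers taken in electronic energy above the separated molecules at ωB97M-V/def2-TZVP//B3LYP-D3(BJ)/def2-SVP in the gas phase, came out exactly right, which counts as a hit. Swap the difluoromethyl group on C6 for the nitro group and the barrier in electronic energy above the separated molecules at ωB97M-V/def2-TZVP//B3LYP-D3(BJ)/def2-SVP in the gas phase of the nitro member lies 3.0 kcal/mol below that of the difluoromethyl member.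

Let us turn to the two saddle points. The group stands on C6. The bond to ask about next is O3-C6, the one that reaches that carbon. Here the calculation has it that O3-C6 at the transition state of the difluoromethyl member, 2.17 Å, is shorter than that bond at the transition state of the nitro member, 2.36 Å. Then we look at the other end of the alkene, at C1, where the nitrone carbon C2 arrives. For that bond, C2-C1 at the transition state of the difluoromethyl member, 2.06 Å, is longer than that bond at the transition state of the nitro member, 1.98 Å.

Lengths are one view; we also want the bond orders. By bond order is meant the Wiberg bond order in the IAO basis, at B3LYP-D3(BJ)/def2-SVP. How far have the two forming bonds come? In the optimised structures, the mean share of their change in bond order that the two forming bonds have made at the transition state of the difluoromethyl member, 40%, and that at the transition state of the nitro member, 35%, are about the same. Where on the path do these saddle points stand? The transition state is early in both members. Inside the nitro member, at the transition state of the nitro member, O3-C6 is less advanced than C2-C1. How evenly do the two bonds change across the pair? The synchronicity at the transition state of the nitro member, 0.60, is smaller than that at the transition state of the difluoromethyl member, 0.83. And where does the step end, once the new ring stands? The reaction energy in electronic energy between the separate, relaxed molecules of the two sides at ωB97M-V/def2-TZVP//B3LYP-D3(BJ)/def2-SVP in the gas phase for the difluoromethyl member, -40.8 kcal/mol, and that for the nitro member, -41.8 kcal/mol, are about the same.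

Does the C2-C1 distance at the transition state go along with the barrier here? In this pair the lower barrier in electronic energy above the separated molecules at ωB97M-V/def2-TZVP//B3LYP-D3(BJ)/def2-SVP in the gas phase goes with the shorter C2-C1 distance at the transition state.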